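`N(C(Nc1cc(Cl)c(nc1)-n1nccn1)=O)c1[c:3](n2c(nc1)cc(Cl)n2)[CH:2]1[CH2:5][CH2:6][O:4][CH2:7][CH2:1]1`

Start with the rings, and your question about the saturated one will answer itself. A pyridine carries a chlorine and, on the carbon beside its ring nitrogen, a triazole attached through the triazole's central nitrogen. A urea links this pyridine to a fused pair, a pyrazole and a pyrimidine sharing a bond between a nitrogen and a carbon, with a second chlorine on the pyrazole part. On the pyrimidine, C3 sits between the shared nitrogen and the carbon bearing the urea, and a single bond joins C3 to C2 of a tetrahydropyran: `N(C(Nc1cc(Cl)c(nc1)-n1nccn1)=O)c1[c:3](n2c(nc1)cc(Cl)n2)[CH:2]1[CH2:5][CH2:6][O:4][CH2:7][CH2:1]1`.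

The step is a tetrahydropyran ring leaving its chair. Walk round that ring from C2 through C1, C7, O4, C6 and C5, then back to C2. O4 lies opposite C2, and C2 alone carries a substituent, the whole fused system; C1, C5, C6 and C7 each hold only hydrogens. The motion runs along C5-C6-O4-C7-C1-C2, with the bond from C2 to C3 at its edge.

The neural network potential OrbMol v2 produced the coordinates and energies. The drawing leaves several things open. Which shapes does the ring adopt at the two ends? Where does C3 point in the chair? How deep is the pucker at each stage? What does the climb cost, and what does the return cost?

The ring begins as a chair and finishes as a twist-boat. The chair is the one in which C3 on C2 is equatorial. The ring's puckering amplitude moves from 0.58 Å through 0.61 Å at the top to 0.79 Å.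

The potential approximates ωB97M-V in def2-TZVPD. Now turn to the energies along this path.

Gas-phase electronic energy is meant, counted from the starting form, save where noted. Leaving the chair costs a barrier of 10.2 kcal/mol in electronic energy.

A single starting conformer lies behind the barrier. The same climb carries 9.8 kcal/mol as the free energy of activation at 298 K (low modes after Grimme). The second minimum sits 3.9 kcal/mol above the first in electronic energy. In free energy at 298 K, end minus start is 3.8 kcal/mol. The twist-boat returns over a barrier of 6.3 kcal/mol in electronic energy for the way back.

The other chair lies beyond this step and was not computed.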